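`CN(C)[C:9]([S:5][CH2:3][CH:4]=[CH2:1])=[CH2:2]>>CN(C)[C:9](=[S:5])[CH2:2][CH2:1][CH:4]=[CH2:3]`

In this reaction as drawn, is it the sulfur atom between the allyl group and the amino-substituted vinyl carbon whose charge changes most on the way to the transition state?

The reactant `CN(C)[C:9]([S:5][CH2:3][CH:4]=[CH2:1])=[CH2:2]` is an allyl vinyl sulfide whose vinyl carbon also bears a dimethylamino group. The product `CN(C)[C:9](=[S:5])[CH2:2][CH2:1][CH:4]=[CH2:3]` is a thioamide with a butenyl chain. C2-C1 forms and S5-C3 breaks, and the reacting atoms make up a ring of six atoms in a chair shape at the transition state.

Reactant end of the path, transition state, product end: in that order, the labelled atoms' IAO charges, at B3LYP-D3(BJ)/def2-SVP, in e: C2 -0.38, -0.32, -0.25; C9 0.01, 0.00, 0.04; S5 0.10, -0.08, -0.26; C3 -0.31, -0.25, -0.30; C4 -0.12, -0.16, -0.11; C1 -0.29, -0.23, -0.23.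

S5 is the sulfur atom, bonded in the reactant to the allyl methylene group and to the carbon that bears the dimethylamino group; on the way to the transition state S5 has become more negative by 0.18 e: the largest such shift among the labelled atoms.

By the transition state about half of the shift in charge on the labelled atoms has taken place.

Summed without regard to sign, the charge on the labelled atoms is smaller at the transition state than at either end of the path.

Once more in the order reactant end of the path, transition state, product end, the bonds that change have these Wiberg orders (IAO basis, at B3LYP-D3(BJ)/def2-SVP): C2-C1 0.00, 0.37, 0.98; S5-C3 0.95, 0.51, 0.00; C9-S5 1.01, 1.25, 1.56; C3-C4 1.05, 1.40, 1.97; C2-C9 1.79, 1.44, 1.00; C4-C1 1.95, 1.51, 1.03.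

A synchronicity of 1 would mean that the bonds that form or break (C2-C1 and S5-C3) have all gone through the same share of their change in bond order at the transition state; it is 0.90, and the bonds that only change their order are not counted in it.

In the drawing the sulfur atom gives up its single bond to the allyl methylene group and is left as the thiocarbonyl sulfur of the product.

The Wiberg orders of an atom's own changing bonds, summed at the reactant end of the path, then at the transition state, then at the product end: S5 (S5-C3 and C9-S5): 1.96, 1.76, 1.56, with a value at the transition state that is neither its lowest nor its highest by as much as 0.10.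

For the passage of the allyl group from sulfur to the methylene carbon of the vinyl group, the calculation finds a barrier of 24.3 kcal/mol in electronic energy above the reactant at its lowest located minimum at ωB97M-V/def2-TZVP//B3LYP-D3(BJ)/def2-SVP in the gas phase.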